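`C/[CH:9]=[N:2]/N.N/[CH:6]=[N:4]/O`

One molecule carries a methyl group on C9 and an amino group on N2, and these two atoms are joined by a double bond. The other carries an amino group on C6 and a hydroxyl group on N4, again with a double bond between the two atoms. The reaction as drawn is `C/[CH:9]=[N:2]/N.N/[CH:6]=[N:4]/O>>C[C@@H:9]1[N:4](O)[C@H:6](N)[N:2]1N`. Two bonds form, C9-N4 and N2-C6, while C9-N2 and C6-N4 each drop to a single bond. The drawn product is a four-membered ring, with its atoms in the sequence C9, N4, C6, N2. In that ring C9 keeps its methyl group, C6 and N2 their amino groups, and N4 its hydroxyl group.

The forecaster judged that joining two double bonds in this way would be electronically disfavored. The forecaster reasoned that polarity in the two partners would rescue such a step. The forecaster argued that the gas phase would give no stabilization to charge separation. The amino group was thought to make N2 a good nucleophile, and the hydroxyl oxygen was thought to leave C6 electron-poor, though this second premise is probably mistaken, since an oxime oxygen donates π electron density to that carbon. On the forecaster's premises, N2 reaching toward C6 should be the natural initial contact, and N4 should then swing onto C9. The forecaster expected N2-C6 to form ahead of C9-N4, and it pictured the second bond closing in a distinct later phase, so that the path would run in two stages. The forecaster expected a late transition state because a four-membered ring would have to close and both partners would have to give up their conjugation with the amino and hydroxyl groups.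

The calculation can now be followed along the path. Barriers are counted from the complex of the two partners; unless something else is named they are given in electronic energy, in the gas phase, at B3LYP-D3(BJ)/def2-SVP. Charges are IAO charges and bond orders are Wiberg bond orders in the IAO basis.

Look at C9-N4 and N2-C6 on the climb: 25% into the stretch of the path in which the bonds change, the electronic energy at B3LYP-D3(BJ)/def2-SVP in the gas phase stands at 60.4 kcal/mol above the complex of the two partners; C9-N4 is 1.94 Å long (bond order 0.25), N2-C6 is 2.18 Å long (0.09). Where does the transition state lie? The transition state lies at 35% of the stretch of the path in which the bonds change. The blind forecast that the transition state would be late does not hold: judged by how far the bond changes have come, the transition state is early. The calculation assigns this saddle point a barrier of 64.9 kcal/mol in electronic energy above the complex of the two partners at B3LYP-D3(BJ)/def2-SVP in the gas phase. A second treatment gives a barrier of 62.7 kcal/mol in electronic energy above the complex of the two partners at ωB97M-V/def2-TZVP//B3LYP-D3(BJ)/def2-SVP in the gas phase. On that height, the blind forecast of 38.0 kcal/mol for the barrier in electronic energy above the complex of the two partners at B3LYP-D3(BJ)/def2-SVP in the gas phase came out 26.9 kcal/mol too low.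

Where does each new bond reach the midpoint of its change? C9-N4 reaches half of its change at 36% of the stretch of the path in which the bonds change, and N2-C6 reaches half of its change at 47% of that stretch. The blind forecast that N2-C6 would change before C9-N4 along the path has the numbers leaning against it: they put C9-N4 ahead, though not by enough on every measure for a firm call. For the shape of the whole path, the forecast that the path would run in two stages does not hold: the path runs in one stage.

Then look again at C9-N4 and N2-C6: 48% into the stretch of the path in which the bonds change, the electronic energy at B3LYP-D3(BJ)/def2-SVP in the gas phase stands at 60.0 kcal/mol above the complex of the two partners; C9-N4 is 1.77 Å long (bond order 0.70), N2-C6 is 2.04 Å long (0.48). At 48% of that stretch the path is not yet at its end: the energy there lies 49.7 kcal/mol above the minimum at the product end of the path. The calculation places the step at a reaction energy of 10.3 kcal/mol in electronic energy between the minima at the two ends of the path at B3LYP-D3(BJ)/def2-SVP in the gas phase.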